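The bonds at stake in `FC(F)(F)O[C@H:6]1[CH2:8][C:7](c2ccccc2)=[N:2]1>>FC(F)(F)O/[CH:6]=[N:2]/[C:7](c1ccccc1)=[CH2:8]` are C8-C6, which has to break, and C8-C7, N2-C6 and C7-N2, which have to change their order. The step drawn here, read from left to right, is a four-electron ring opening of a 1-azetine. The reactant is a neutral four-membered ring of three carbons and one nitrogen, and it carries no formal charge. Going round the ring, N2 is joined to C7 by a double bond, C7 to C8 by a single bond, C8 to C6 by a single bond, and C6 to N2 by a single bond. N2 bears no substituent. C7 bears a phenyl group and no hydrogen. C8 is a methylene carbon, with two hydrogens. C6 bears one hydrogen and a trifluoromethoxy group, attached through its oxygen, and it is the stereocentre of the reactant, drawn as one enantiomer. Each of the four ring atoms is a reacting atom. C8-C6 breaks, and the ring opens there. C8-C7 rises to a double bond. N2-C6 rises to a double bond. C7-N2 drops to a single bond. The product is an open chain with two new double bonds, which are joined by the C7-N2 single bond: C8 is now a methylene end on C7, and C6 now bears its hydrogen and its trifluoromethoxy group and is no longer a stereocentre. Barriers from the reactant at its lowest located minimum, in electronic energy, in the gas phase, on geometries optimised at B3LYP-D3(BJ)/def2-SVP. -0.1 kcal/mol: by so much this step's barrier moves from B3LYP-D3(BJ)/def2-SVP, 27.1 kcal/mol, to B3LYP-D3(BJ)/def2-TZVP, 27.0 kcal/mol. Among the 328 steps of its class computed alike the median move is -1.3 kcal/mol; between -1.7 kcal/mol and -0.7 kcal/mol lie eight of ten: this step lies over the upper end of that span. In eight of ten or more of these steps the class's median, added to the barrier at B3LYP-D3(BJ)/def2-SVP, gave the barrier at B3LYP-D3(BJ)/def2-TZVP to within 0.6 kcal/mol: on a next step of the class computed alike allow for that much. For this step the sum is 25.8 kcal/mol and the barrier at B3LYP-D3(BJ)/def2-TZVP 27.0 kcal/mol: 1.2 kcal/mol apart, outside the allowance.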